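Which bonds change in the step `CCC(=O)C1(C)CC[C:8](=[O+:7][O-:6])CC1>>CCC(=O)[C@]1(C)CC[C@:8]2(CC1)[O:7][O:6]2`, how far has each come at the transition state, and how high is the barrier?

The reacting atoms are C8, O7 and O6, a chain of three. C8 is a ring carbon; its other two neighbours are methylene groups, and it bears no hydrogen. O7 stands on C8 through a drawn double bond and carries a formal positive charge. O6 is the end of the chain, bonded to O7 alone, and carries a formal negative charge. The carbocycle has six members. Its quaternary carbon, three bonds from C8 along either arm of the ring, bears a methyl group and a propanoyl group, so neither substituent stands on a reacting atom or next to one. As drawn, from left to right, this step is a closure of a carbonyl oxide to a dioxirane.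

Comparing the two drawings settles the bonds. In the product O6 has a second neighbour, C8, so C8-O6 forms. The new ring has three members. C8-O7 drops to a single bond. The oxygen-oxygen bond is drawn on both sides, and both formal charges are gone. C8 ends with four single bonds, to two methylene carbons and two oxygens. Nothing in the propanoyl group or the carbocycle is redrawn, and no hydrogen moves.

That leaves three questions about the path. How far has the new bond come at the transition state? How much double-bond character does C8-O7 still have there? What happens to the charges at the two ends of the new bond?

For these questions, the charges are IAO charges and the bond orders are of Wiberg's kind, in the IAO basis, at B3LYP-D3(BJ)/def2-SVP. In the calculation the transition state has a C8-O6 distance of 1.99 Å at the transition state, and the closed ring has a C8-O6 distance of 1.39 Å at the product end of the path. The same saddle point shows a C8-O6 bond order of 0.38 at the transition state and a C8-O7 bond order of 1.33. C8-O6 has made 12% of its change in bond order. The transition state is early, and along the path the bonds change in one stage. The carbon end of the new bond runs from C8 with a charge of 0.30 e at the reactant end of the path to C8 with a charge of 0.43 e at the transition state. The oxygen end runs from O6 with a charge of -0.47 e at the reactant end of the path to O6 with a charge of -0.44 e at the transition state.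

How high is the climb to this structure, and where does the step end? Unless something else is named, barriers are counted from the reactant at its lowest located minimum and given in free energy (harmonic, 1 atm), in the gas phase, at ωB97M-V/def2-TZVP//B3LYP-D3(BJ)/def2-SVP. The calculation gives a barrier that comes to 18.9 kcal/mol above the reactant at its lowest located minimum, in free energy (harmonic, 1 atm) at ωB97M-V/def2-TZVP//B3LYP-D3(BJ)/def2-SVP in the gas phase. The step ends with a -23.9 kcal/mol reaction energy between the reactant and the product, each at its lowest located minimum, in free energy (harmonic, 1 atm) at ωB97M-V/def2-TZVP//B3LYP-D3(BJ)/def2-SVP in the gas phase.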